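The fluoro member: `F[C:8]F.F[C:2]1=[CH:6]CCCC1>>F[C:8]1(F)[C@:2]2(F)CCCC[C@H:6]12`. The trifluoromethyl member: `F[C:8]F.FC(F)(F)[C:2]1=[CH:6]CCCC1>>FC(F)(F)[C@:2]12CCCC[C@H:6]1[C:8]2(F)F`.

The two reactions shown share their class: either one, taken from left to right as drawn, is an addition of a singlet carbene to an alkene (cyclopropanation).

The single change between the two structures is the group on C2: the fluoro member has a fluorine atom there, and the trifluoromethyl member has a trifluoromethyl group, attached through its own carbon atom. On the left-hand side of each reaction stand two separate molecules. One is difluorocarbene, whose carbon C8 bears two fluorine atoms. The other is a cyclohexene, a six-membered carbon ring with a double bond between C2 and C6, where C6 bears one hydrogen atom. On the right-hand side of each reaction stands one molecule with two fused rings. Two bonds form in both members, C8-C2 and C8-C6, and C2-C6 drops to a single bond. On that side C2, C6 and C8 make up a three-membered ring, which shares C2-C6 with the six-membered ring. In both members the varied group sits on C2 itself, one of the atoms whose bonds change: on the left-hand side on a carbon of the double bond, next to C6; on the right-hand side on a carbon of the three-membered ring, next to C6 and C8.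

Lower means more negative or less positive, and a lower member is named only where the two differ by more than 1.0 kcal/mol; reactants and products keep their gas-phase structures, and the solvent model is applied to these in a single-point calculation; right-hand side less left-hand side, taken between the separate, relaxed molecules of the two sides: that is either member's reaction energy; only the medium changes; the reaction energies stay electronic and at B3LYP-D3(BJ)/def2-SVP.

In the gas phase the reaction energy of the fluoro member is -48.1 kcal/mol and that of the trifluoromethyl member -52.6 kcal/mol, so that the trifluoromethyl member lies 4.5 kcal/mol lower.

The reaction energies in a conductor-like polarizable continuum model of toluene are -48.0 kcal/mol (the fluoro member) and -52.3 kcal/mol (the trifluoromethyl member); the two differ by 4.3 kcal/mol, with the trifluoromethyl member the lower.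

The difference, the trifluoromethyl member's reaction energy less the fluoro member's, is itself a reaction energy: that of a formal exchange, the trifluoromethyl member's reaction run forwards and the fluoro member's run backwards.

The fluoro member's reaction energy shifts by +0.1 kcal/mol between the gas phase and the conductor-like model of toluene; the trifluoromethyl member's shifts by +0.3 kcal/mol; that takes the difference from -4.5 kcal/mol to -4.3 kcal/mol: a change of 0.2 kcal/mol.

The count for this class covers 108 pairs built from 79 reactions: the median shift of a reaction energy is 0.3 kcal/mol in size, the median change of a difference 0.1 kcal/mol; eight in ten differences change by 0.3 kcal/mol or less; of 67 pairs with a lower member in the gas phase, that member is still the lower in the conductor-like model of toluene in 66, the other one in none, and the call is too close in 1; this pair was itself counted for the class.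

On a further pair from this class, carry the difference in the gas phase over unchanged; eight times out of ten the difference in the conductor-like model of toluene lies within 0.3 kcal/mol of that; the lower member stays the lower in 66 of 67 pairs that can be ranked; for a single reaction energy the median shift is 0.3 kcal/mol: at least twice a difference's 0.1 kcal/mol; agreement between the two settings is counted; the accuracy of the continuum model is a separate matter.

In this pair the difference changes by 0.2 kcal/mol, within the rule's 0.3 kcal/mol; the trifluoromethyl member stays the lower member, in the gas phase and in the conductor-like model of toluene.

How often such an estimate holds was counted on some computed cases of the class; for further cases it may hold less often.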